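Study notes: what "the barrier" means for one saddle point.

Drawing first: `[CH:6]#[N+:4][CH2-:2].CCOC(=O)[C:3]#[CH:1]>>CCOC(=O)[C:3]1=[CH:1][CH2:2][N:4]=[CH:6]1`. C3 carries the ethyl ester group, and its neighbour C1 carries just a hydrogen. In the other partner, N4 bears the formal positive charge and stands between C6, which has one hydrogen, and the methylene end C2, which bears the formal negative charge. Two bonds form, C6-C3 and C2-C1. The product as drawn has a five-membered ring.

As drawn, from left to right, this step is a 1,3-dipolar cycloaddition of a nitrile ylide to an alkyne.

From the structures alone, the forecaster reasoned that an ylide with no substituent on its carbanion end would be a high-energy, reactive dipole. It reasoned that the ester group on C3 would lower the empty orbital of the alkyne and ease charge transfer from the dipole. The forecaster concluded that the electronic barrier should be small. For the overall energy, the forecaster argued that trading an alkyne pi bond and the weak ylide pi system for two carbon-carbon sigma bonds should be strongly favourable. Conjugation of the ring double bond with the ester should add a little on top.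

Now the energies. What follows is electronic energy at ωB97M-V/def2-TZVP on geometries from B3LYP-D3(BJ)/def2-SVP in the gas phase, with each barrier counted from the separated molecules, wherever nothing else is named.

The saddle point stands at a barrier of 3.9 kcal/mol in electronic energy above the separated molecules at ωB97M-V/def2-TZVP//B3LYP-D3(BJ)/def2-SVP in the gas phase. The blind forecast of 4.0 kcal/mol for the barrier in electronic energy above the separated molecules at ωB97M-V/def2-TZVP//B3LYP-D3(BJ)/def2-SVP in the gas phase came out 0.1 kcal/mol too high, which counts as a hit.

Next, the kinds of energy, one at a time. Zero-point energy brings a barrier of 5.0 kcal/mol in electronic energy with zero-point energy above the separated molecules at ωB97M-V/def2-TZVP//B3LYP-D3(BJ)/def2-SVP in the gas phase. Enthalpy brings a barrier of 4.5 kcal/mol in enthalpy above the separated molecules at ωB97M-V/def2-TZVP//B3LYP-D3(BJ)/def2-SVP in the gas phase. At B3LYP-D3(BJ)/def2-SVP in the gas phase, enthalpy in place of electronic energy moves the barrier, counted from the separated molecules, by 0.6 kcal/mol: the two values count as about the same.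

The free energy of activation is the free-energy difference between the saddle point and the starting state, the quantity that enters a rate expression.

The harmonic treatment comes to a barrier of 16.1 kcal/mol in free energy (harmonic, 1 atm) above the separated molecules at ωB97M-V/def2-TZVP//B3LYP-D3(BJ)/def2-SVP in the gas phase. Grimme's handling of the low modes comes to a barrier of 16.9 kcal/mol in free energy (low modes after Grimme, 1 atm) above the separated molecules at ωB97M-V/def2-TZVP//B3LYP-D3(BJ)/def2-SVP in the gas phase. A change of standard state brings a barrier of 14.2 kcal/mol in free energy (harmonic, 1 M) above the separated molecules at ωB97M-V/def2-TZVP//B3LYP-D3(BJ)/def2-SVP in the gas phase. With both changes in place, the entry is a barrier of 15.0 kcal/mol in free energy (low modes after Grimme, 1 M) above the separated molecules at ωB97M-V/def2-TZVP//B3LYP-D3(BJ)/def2-SVP in the gas phase.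

Now the starting point of the count. The complex of the two partners is the other zero, and from it the calculation has a barrier of 7.3 kcal/mol in electronic energy above the complex of the two partners at ωB97M-V/def2-TZVP//B3LYP-D3(BJ)/def2-SVP in the gas phase. From that same zero, the free-energy entry is a barrier of 10.4 kcal/mol in free energy (harmonic, 1 M) above the complex of the two partners at ωB97M-V/def2-TZVP//B3LYP-D3(BJ)/def2-SVP in the gas phase.

How far apart do the two zeros lie? Counted from the complex of the two partners the barrier in electronic energy at B3LYP-D3(BJ)/def2-SVP in the gas phase is 4.5 kcal/mol higher than counted from the separated molecules. Keep basis-set superposition in mind: with a double-zeta basis, partners that sit close use each other's basis functions, so the complex and the saddle point both come out a few kcal/mol too low relative to the separated molecules.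

Last, where the step leads. The path ends with a -98.4 kcal/mol reaction energy in electronic energy between the minima at the two ends of the path at ωB97M-V/def2-TZVP//B3LYP-D3(BJ)/def2-SVP in the gas phase. The same path also shows a -94.3 kcal/mol reaction energy in electronic energy between the minima at the two ends of the path at B3LYP-D3(BJ)/def2-SVP in the gas phase. The two sides show a -101.8 kcal/mol reaction energy in electronic energy between the separate, relaxed molecules of the two sides at ωB97M-V/def2-TZVP//B3LYP-D3(BJ)/def2-SVP in the gas phase. The blind forecast of -78.0 kcal/mol for the reaction energy in electronic energy between the separate, relaxed molecules of the two sides at ωB97M-V/def2-TZVP//B3LYP-D3(BJ)/def2-SVP in the gas phase came out 23.8 kcal/mol too high.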